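First the groups next to the metal, in the step as drawn: `[Rh+2:5]<-1<-2<-3<-4(<-[cH]5[cH-]1[cH]4[cH]3[cH]25)(<-[n:1]1c(-c2[cH:6]cccc2)c(c(n2ccc(cc21)CC)=O)CC)[O:3]C(=[O:4])C(C)(C)C>>[Rh+2:5]<-1<-2<-3<-4<-5([c:6]6ccccc6-c6[n:1]1c1n(c(=O)c6CC)ccc(c1)CC)(<-[O:3]=C(C(C)(C)C)[OH:4])<-[cH]1[cH]5[cH]4[cH]2[cH-]31` An arrow in the drawing marks a ligand atom that lends electrons to the metal, and arrows from neighbouring carbons stand together for one side-on hold. In the starting complex Rh5 carries cyclopentadienyl and pivalate, and the ring nitrogen N1 of the fused heterocycle sits on it as well. O4 of the pivalate stays off the metal, and the aryl ring carrying C6 hangs on the carbon beside N1. At the start C6 touches Rh5, although the drawing gives no bond. What happens here is a carbon-hydrogen cleavage at rhodium in which a bound carboxylate takes the hydrogen. By the drawing, Rh5-C6 and H6-O4 form, and C6-H6 breaks. Behind both geometries and energies stands a neural network potential, OrbMol v2.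

The forecaster saw the structures, the kind of step and a remark on the starting form, and no number. It took the metal for a small, unsubstituted cyclopentadienyl rhodium cation with O4 left free as an internal base, and it read the contact at C6 as a pre-organised side-on arene complex, where much of the cost of bringing the ring to the metal and slipping the carboxylate to one oxygen was already paid, so it expected a modest barrier, lower than one counted from a chelated carboxylate. It judged the electron-rich pivalate a good proton acceptor and the cationic metal an acidifier of H6, and it thought the nitrogen tether gave an unstrained five-membered metallacycle, with a little cost for twisting the aryl ring against the neighbouring ethyl group. For the end it weighed the strong Rh5-C6 bond and the chelation against the lost rhodium-carboxylate attraction in a gas-phase cation, with neutral pivalic acid held through O3, and it settled on a nearly thermoneutral, slightly downhill step. At the saddle it pictured a concerted proton shuttle, with Rh5-C6 almost formed and only slightly longer than the final bond, and with C6-H6 clearly stretched, the proton roughly midway to O4 though still somewhat nearer carbon.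

Now the calculation. OrbMol v2 imitates ωB97M-V/def2-TZVPD; a small network trained at this level on similar steps corrected its electronic energies. The whole is a singly charged cation, taken without a counterion. Barriers count from the starting minimum, in gas-phase electronic energy. The step costs a 6.7 kcal/mol barrier. The path was followed from one starting conformer. The guess for the barrier, 12.0 kcal/mol, came out 5.3 kcal/mol too high. Opening the carboxylate chelate comes before this step and is not in the barrier. Zero-point energy is missing from the electronic energies, and a hydrogen moves in this step.

At the end the pivalate has become pivalic acid held through O3, and Rh5, N1 and C6 sit in a five-membered ring. The end lies 10.1 kcal/mol below the start. On the end minus the start the forecaster offered -2.0 kcal/mol, which is 8.1 kcal/mol too high. The end form faces a return barrier of 16.8 kcal/mol.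

Then the geometry, starting with the new contact. Rh5-C6 goes from 2.50 Å through 2.18 Å at the saddle point to 2.01 Å. The guess for Rh5-C6 in the transition state, 2.20 Å, came out 0.02 Å too long. The hydrogen's trip comes next. C6-H6 is 1.09 Å in the first minimum and 1.31 Å in the transition structure. The guess for C6-H6 at the saddle, 1.35 Å, ended up 0.04 Å too long. At the transition state H6-O4 is 1.34 Å, in the second minimum 0.98 Å. The angle C6-H6-O4 is 169° in the transition state. The other groups on the metal go along with all this. Rh5-N1 passes from 2.09 Å through 2.10 Å at the saddle point to 2.08 Å. Rh5-O3 is 2.03 Å in the first minimum, 2.06 Å at the saddle and 2.14 Å in the second minimum. The angle N1-Rh5-C6 is 77° at the saddle point and 78° in the second minimum. At the transition state the angle O3-Rh5-C6 comes to 100°. Only this one step of the cycle was computed.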